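`COC[C@@H]1[C@@H](C(=O)OC)[C@H:6]2[CH:7]=[CH:5][C@@H:8]1[N:9]=[N:1]2`

Start with what the drawing settles. N1 sits on C6 and N9 on C8, the two nitrogens are doubly bonded to each other, and a double bond between C5 and C7 bridges C6 and C8. The ring carbon next to C6 bears the ester group, and the ring carbon next to C8 bears the methoxymethyl group. Neither group stands on an atom whose bonds are drawn as changing. The drawn change is `COC[C@@H]1[C@@H](C(=O)OC)[C@H:6]2[CH:7]=[CH:5][C@@H:8]1[N:9]=[N:1]2>>COC[C@@H]1[C@@H](C(=O)OC)[CH:6]=[CH:7][CH:5]=[CH:8]1.[N:9]#[N:1]`.

The step drawn here, read from left to right, is a retro-Diels-Alder loss of dinitrogen from the bicyclic adduct of an azine and an alkene.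

What has to happen can be read from the two sides: C8-N9 and N1-C6 break, and the two nitrogens leave as dinitrogen. C6-C7 and C8-C5 rise to double bonds, while C7-C5 drops to a single bond.

How high should the climb be? The forecaster reasoned that the ester and methoxymethyl groups were too remote to alter the barrier much. It reasoned that the alkene bridge supplied the pi bond for a concerted loss of dinitrogen, so the barrier should stay beneath that of the saturated analog. The forecaster argued that the azo linkage was a weak, high-energy grouping. It expected the triple bond of dinitrogen and the conjugated diene to make the reaction energy strongly negative.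

Before any height can be quoted, what exactly is being counted? Energies are given in electronic energy at ωB97M-V/def2-TZVP//B3LYP-D3(BJ)/def2-SVP in the gas phase, unless something else is named, and a barrier is counted from the reactant at its lowest located minimum. The loss of dinitrogen faces a barrier in electronic energy above the reactant at its lowest located minimum at ωB97M-V/def2-TZVP//B3LYP-D3(BJ)/def2-SVP in the gas phase that comes to 10.1 kcal/mol. The blind forecast of 22.0 kcal/mol for the barrier in electronic energy above the reactant at its lowest located minimum at ωB97M-V/def2-TZVP//B3LYP-D3(BJ)/def2-SVP in the gas phase came out 11.9 kcal/mol too high.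

But what does a bare electronic energy leave out? Zero-point energy is the vibrational energy that a molecule keeps even at absolute zero. With that term included, the step shows a barrier in electronic energy with zero-point energy above the reactant at its lowest located minimum at ωB97M-V/def2-TZVP//B3LYP-D3(BJ)/def2-SVP in the gas phase that comes to 8.3 kcal/mol. Enthalpy is the next kind to ask for, and there the step has a barrier in enthalpy above the reactant at its lowest located minimum at ωB97M-V/def2-TZVP//B3LYP-D3(BJ)/def2-SVP in the gas phase that comes to 8.6 kcal/mol. Free energy comes next, and the harmonic treatment gives a barrier in free energy (harmonic, 1 atm) above the reactant at its lowest located minimum at ωB97M-V/def2-TZVP//B3LYP-D3(BJ)/def2-SVP in the gas phase that comes to 8.2 kcal/mol. Do the low modes need separate care? Treated after Grimme, they give a barrier in free energy (low modes after Grimme, 1 atm) above the reactant at its lowest located minimum at ωB97M-V/def2-TZVP//B3LYP-D3(BJ)/def2-SVP in the gas phase that comes to 8.2 kcal/mol. The standard state still has to be tested. The harmonic treatment then gives a barrier in free energy (harmonic, 1 M) above the reactant at its lowest located minimum at ωB97M-V/def2-TZVP//B3LYP-D3(BJ)/def2-SVP in the gas phase that comes to 8.2 kcal/mol. The low-mode treatment gives a barrier in free energy (low modes after Grimme, 1 M) above the reactant at its lowest located minimum at ωB97M-V/def2-TZVP//B3LYP-D3(BJ)/def2-SVP in the gas phase that comes to 8.2 kcal/mol.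

From where is the count made? The reactant here is one molecule, and the minimum at the reactant end of the path is a starting point of its own. The step then has a barrier in electronic energy above the minimum at the reactant end of the path at ωB97M-V/def2-TZVP//B3LYP-D3(BJ)/def2-SVP in the gas phase that comes to 10.1 kcal/mol.

And where does the step lead? The path ends with a -38.8 kcal/mol reaction energy in electronic energy between the minima at the two ends of the path at ωB97M-V/def2-TZVP//B3LYP-D3(BJ)/def2-SVP in the gas phase. The geometry method gives a -36.8 kcal/mol reaction energy in electronic energy between the minima at the two ends of the path at B3LYP-D3(BJ)/def2-SVP in the gas phase. The separate molecules show a -37.3 kcal/mol reaction energy in electronic energy between the separate, relaxed molecules of the two sides at ωB97M-V/def2-TZVP//B3LYP-D3(BJ)/def2-SVP in the gas phase. The blind forecast of -47.0 kcal/mol for the reaction energy in electronic energy between the separate, relaxed molecules of the two sides at ωB97M-V/def2-TZVP//B3LYP-D3(BJ)/def2-SVP in the gas phase came out 9.7 kcal/mol too low.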